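`CC(C)(C(F)(F)F)[C:2]#[CH:1].C1CO[BH:5]O1>>CC(C)(C(F)(F)F)[C:2](=[CH2:1])[B:5]1OCCO1`

`CCOC(C)(C)[C:2]#[CH:1].C1CO[BH:5]O1>>CCOC(C)(C)[C:2](=[CH2:1])[B:5]1OCCO1`

As drawn, from left to right, either reaction is a hydroboration of an alkyne by a free monomeric borane, boron and hydrogen adding to one side over four centres.

The trifluoromethyl member carries a trifluoromethyl group where the ethoxy member carries an ethoxy group; nothing else in the two structures differs. Each alkyne has a terminal triple bond between C1, which bears a hydrogen, and C2. C2 is bonded to a saturated carbon that also carries two methyl groups and the changed group. That group stands on the carbon next to C2, on neither of the atoms that gain or lose a bond. In the trifluoromethyl member this saturated carbon is bonded to the carbon of the group; in the ethoxy member it is bonded to the oxygen of the group. The borane is the same molecule in both reactions: a five-membered ring of one boron, two oxygens and two carbons. Its boron, B5, bears the hydrogen H5. In both reactions two bonds form, C2-B5 and C1-H5, and one breaks, B5-H5. C2-C1, a triple bond as drawn in the alkyne, is a double bond in the product. Each product is an alkene with a methylene end at C1, which now holds the former H5, while C2 carries the boron ring and the saturated carbon with its substituents.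

All barriers here are electronic energies from one level, B3LYP-D3(BJ)/def2-SVP; two barriers that lie 1.0 kcal/mol or less apart count as too close to call; each structure is the one optimised in the gas phase, with the solvent model added by a single-point calculation; the two barriers have the same kind of zero: the separated molecules. The barriers in the gas phase are 29.6 kcal/mol for the trifluoromethyl member and 28.7 kcal/mol for the ethoxy member: 0.9 kcal/mol apart, and so too close to call. The trifluoromethyl member comes to a barrier of 29.9 kcal/mol in a conductor-like polarizable continuum model of acetonitrile, the ethoxy member to one of 28.7 kcal/mol: the ethoxy member has the lower barrier, by 1.2 kcal/mol. Going from the gas phase to the conductor-like model of acetonitrile, the barrier of the trifluoromethyl member moves by +0.3 kcal/mol, that of the ethoxy member by 0.0 kcal/mol; the gap between the two, counted as the ethoxy member's barrier less the trifluoromethyl member's, changes from -0.9 kcal/mol to -1.2 kcal/mol, by 0.3 kcal/mol. With 37 pairs of 43 reactions of this class counted, a gap moves by 0.5 kcal/mol in the median where a barrier moves by 1.0 kcal/mol (sizes alone), and by 1.3 kcal/mol or less in eight pairs of ten; among the 30 pairs with a called gap in the gas phase the order is the same in the conductor-like model of acetonitrile for 30, the other way round for none and too close to call for none; this pair is one of those counted. If a further pair of this class is in question, the estimate of the gap in the conductor-like model of acetonitrile is the gap in the gas phase, to within 1.3 kcal/mol in eight cases of ten; a barrier by itself moves by 1.0 kcal/mol in the median, at least twice as far as a gap (0.5 kcal/mol); what is counted is what the change of medium does to a pair's gap, not the error of the continuum model. For this pair the gap's move is 0.3 kcal/mol: within the 1.3 kcal/mol that covers eight cases of ten; and an order that cannot be called in the gas phase is called in the conductor-like model of acetonitrile: the lower barrier is the ethoxy member's.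

How often such an estimate holds was counted on some computed cases of the class; for further cases it may hold less often.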